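`C/[C:5](N)=[C:2](\[C:3](N)=C/N)[NH2:9]`

Start with the bonds to be made and broken: C3-C5 has to be made and C2-C3 has to be broken in this reaction, `C/[C:5](N)=[C:2](\[C:3](N)=C/N)[NH2:9]>>C[C:5](N)([C-:2]=[NH2+:9])/[C:3](N)=C\N`. A class means here the same pattern of bonds that form, break or change their order, between the same elements; its members are steps of two public data sets, computed anew.

What are you looking at on the left? The reactant is a diene, a chain of four carbons with a double bond between C5 and C2 and a second double bond from C3 to the unlabelled end carbon. C2 and C3 are joined by the single bond in the middle of the chain. What sits at each atom? C5 carries a methyl group and an amino group. C2 carries N9, the nitrogen of an amino group with its two hydrogens. C3 carries an amino group, and the end carbon carries another amino group and one hydrogen, so you count four amino groups on the chain.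

Now take the changes in turn. Where does C3 go? C3-C5 forms and C2-C3 breaks. C3 passes from C2 to C5 with its amino group and its double bond to the end carbon. What happens to the bonds that stay? C2-C5 drops to a single bond. C2-N9 rises to a double bond. At the saddle point, three of the four labelled atoms, C2, C3 and C5, form a ring, and C2-N9 lies outside it.

What is new in the product? C5 now bears four singly bonded partners: the methyl group, the amino group, C2 and C3. C2 has two neighbours, C5 and N9, and bears a formal negative charge. N9 bears a formal positive charge.

Gas phase, electronic energies, barriers from the minimum at the reactant end of the path; the geometries come from B3LYP-D3(BJ)/def2-SVP. The barrier of this step: 55.4 kcal/mol at B3LYP/def2-SVP; 55.0 kcal/mol at B3LYP-D3(BJ)/def2-SVP; the move, -0.4 kcal/mol. Over 116 steps of the class, computed alike, that change has a median of -0.1 kcal/mol; its middle eight tenths run from -0.6 kcal/mol to +0.3 kcal/mol: this step lies inside that span. Between B3LYP/def2-SVP and B3LYP-D3(BJ)/def2-SVP the class's median move is small, -0.1 kcal/mol: on a next step of this class computed alike it is the allowance that counts: 0.5 kcal/mol around the barrier at B3LYP/def2-SVP with the median added, as in eight of ten or more of these steps. On this step itself 55.4 kcal/mol with the median added gives 55.3 kcal/mol, 0.3 kcal/mol from the 55.0 kcal/mol at B3LYP-D3(BJ)/def2-SVP: within that allowance; with nothing added the two barriers lie 0.4 kcal/mol apart; this step is one of the 116 steps counted.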